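On the board we write the first reaction, `C[C:7]1([CH3:11])N[C:3]1=O.C[N:13]=[CH2:14]>>C[NH:13][CH2:14][C:3](=O)N[C:7](C)=[CH2:11]`, and beside it the second reaction, `[H]/N=[C:5]1/C(=C)C[C:8]1=O.[CH2:1]=[CH2:2]>>[H]/N=[C:5]1/C(=C)C[C:8](=O)[CH2:2][CH2:1]1`. Which stands higher, the opening of a three-membered ring by an imine with a hydrogen passed across, or the insertion of ethene into a four-membered ring, and how does the gap between them change on the way from electronic energy to free energy?

We take the first reaction slowly, one molecule at a time. Its ring partner is `C[C:7]1([CH3:11])N[C:3]1=O`. Three atoms make the ring: C3, C7 and a nitrogen that carries one hydrogen. C3 carries a double bond to oxygen and is joined to the ring nitrogen, which gives us an amide inside the ring. C7 holds two methyl groups. One of them stays a bystander on the drawing; the other is C11, and H11 is one of its three hydrogens. The other partner is `C[N:13]=[CH2:14]`, a small imine: N13 carries a methyl group and a double bond to C14, and C14 is a methylene end.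

Now the changes, bond by bond. C7-C3 breaks, and with that the ring is gone. C14-C3 forms, which puts the imine's carbon on the carbonyl carbon. C14-N13 drops to a single bond. C11-H11 breaks and N13-H11 forms, and H11 has travelled from the methyl carbon to the imine nitrogen. C7-C11 rises to a double bond. That makes two bonds that form, two that break, and two that change their order.

What stands at the end is `C[NH:13][CH2:14][C:3](=O)N[C:7](C)=[CH2:11]`, an open chain. We read along it from the left: a methyl group on N13, which now bears the former H11; then C14, now a methylene group between that nitrogen and C3; then C3 with its oxygen, still joined to the old ring nitrogen, and the amide stays; then C7, joined to its bystander methyl group and doubly bonded to C11. New on the board are a carbon-carbon double bond, a second nitrogen-hydrogen bond and a chain where a ring stood.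

The second reaction starts again with other atoms. Its ring partner is `[H]/N=[C:5]1/C(=C)C[C:8]1=O`. Four carbons make the ring. C5 carries a double bond to a nitrogen with one hydrogen, and C8 carries a double bond to oxygen, a ketone. C5 and C8 are neighbours in the ring, bonded directly. Going the other way round from C5 we meet a ring carbon with a double bond out to a methylene group, then a ring methylene group, then C8. The other partner is `[CH2:1]=[CH2:2]`, ethene, with C1 and C2 as its carbons, each bearing two hydrogens.

The changes are fewer to write down. C8-C5 breaks, and the four-membered ring opens at that place. C2-C8 forms. C1-C5 forms. C2-C1 drops to a single bond. Two bonds form, one breaks, and one changes its order. The carbons of ethene now stand between C8 and C5, inside the ring. What stands at the end is `[H]/N=[C:5]1/C(=C)C[C:8](=O)[CH2:2][CH2:1]1`, a ring of six atoms: C5, C1, C2, C8, the ring methylene group, and the carbon with the outer methylene group. The ketone, the imine and the outer double bond all come through on the drawing, and every hydrogen stays on the atom that carried it.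

Now the two drawings side by side. In each, one partner is a small ring with a carbonyl carbon in it, and the ring bond that breaks runs from that carbonyl carbon to a neighbouring ring carbon. In each, the carbonyl carbon picks up a new bond to a carbon of the small partner's double bond, and that double bond ends as a single bond. Beyond that the drawings part. The ring of the first reaction is lost and a chain remains; the ring of the second reaction widens and a ring remains. The small partner of the first reaction has its double bond between carbon and nitrogen, that of the second between two carbons. On the ring partner of the first reaction we count seven bonds to hydrogen and on the imine five; in the second reaction we count five on the ring partner and four on ethene.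

Reading across both drawings, in the first reaction a hydrogen is among the atoms whose bonds form or break, in the second reaction none is; both start from two molecules and end as one; the two are paired because their electronic barriers lie within 5.0 kcal/mol, their heavy atoms within three, they share no molecule and are not of one class. At the saddle point of the first reaction the reacting atoms make a ring of six atoms, and at that of the second reaction a ring of four.

Each barrier is counted from the separated molecules; all stand at ωB97M-V/def2-TZVP on geometries from B3LYP-D3(BJ)/def2-SVP in the gas phase. Temperature 298.15 K; zero-point and thermal terms from a frequency calculation at B3LYP-D3(BJ)/def2-SVP. For the first reaction, in kcal/mol: 53.1 in electronic energy, 52.0 with zero-point energy, 51.5 as an enthalpy, 63.5 as a free energy (harmonic, 1 atm), 62.3 as a free energy (low modes after Grimme, 1 M). For the second reaction, in kcal/mol: 50.4 in electronic energy, 51.6 with zero-point energy, 50.8 as an enthalpy, 62.8 as a free energy (harmonic, 1 atm), 61.0 as a free energy (low modes after Grimme, 1 M).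

On the left of each arrow both partners stand apart, a ring compound and a small molecule with one double bond. From 1 atm to 1 M both free-energy barriers fall by 1.9 kcal/mol at 298.15 K (RT ln 24.46): in each reaction two molecules become one saddle point. Apart from the standard state, the last step moves the first reaction's barrier by +0.7 and the second's by +0.1 kcal/mol: the low modes' treatment after Grimme.

In electronic energy the first reaction's barrier is the higher by 2.7 kcal/mol, in free energy (low modes after Grimme, 1 M) by 1.3 kcal/mol: the gap has shrunk by 1.4 kcal/mol. Step by step, the first reaction's barrier less the second's changes by -2.3 with zero-point energy, by +0.3 on the way to enthalpy, by 0.0 on the way to free energy and by +0.6 kcal/mol in the last step: together -1.4 kcal/mol, from +2.7 kcal/mol in electronic energy to +1.3 kcal/mol in free energy (low modes after Grimme, 1 M); a plus raises the first reaction's barrier against the second's. The largest of the four parts is that of zero-point energy; in 57 of every 100 pairs of this kind (a hydrogen at the changing bonds in one reaction alone; both from two molecules to one) drawn as this one is, computed alike, in which one step leads at all, the same step leads; the parts of zero-point energy and of the last step have opposite signs. With zero-point energy the first reaction's barrier changes by -1.1 and the second reaction's by +1.2 kcal/mol: the lower step, by 2.3 kcal/mol, is the first reaction's.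

C11-H11 sits on a methyl group of the three-membered ring, one bond out from the ring atom C7. In the calculation, above 2,500 cm-1 the first reaction has twelve modes in the two separate molecules and eleven at the saddle point, the second nine and nine; in both the first count equals the number of bonds to hydrogen atoms; in the first reaction one bond to hydrogen breaks, C11-H11, and one such mode is missing at the saddle point; in the second reaction none breaks and none is missing. For the stretches of the bonds to hydrogen and for everything else, of the two zero-point steps the modes above 2,500 cm-1 give -4.4 in the first reaction and +0.1 kcal/mol in the second, 4.5 kcal/mol apart, the lower in the first reaction; all other modes together give +3.3 in the first and +1.1 kcal/mol in the second. In our pair, where a hydrogen moves on the drawing of the first reaction alone, the zero-point step is the lower where a hydrogen is among the atoms whose bonds form or break, as in 67 of 100 pairs of this kind; here every pair of the kind is counted, whichever step leads, and only the two zero-point steps are compared. In the first reaction one stretch of a bond to hydrogen, a mode above 2,500 cm-1, is there in the two separate molecules and not at the saddle point: that of the bond that breaks; its zero-point energy comes off the barrier; all other modes together take back 2.2 kcal/mol of the 4.5 kcal/mol that the modes above 2,500 cm-1 put between the two zero-point steps.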